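Before we touch any calculation, put yourself in the forecaster's seat. You have the structures, the bonds that change, the level and the medium, and you do not have a single number from the calculation. Here is the reaction as drawn: `CCC(=O)[C:7]1=[C:6](OC)[CH2:8][S:9](=O)(=O)[CH2:5]1>>CCC(=O)[C:7]([C:6](OC)=[CH2:8])=[CH2:5].O=[S:9]=O`. What can you read off it? The reactant holds a five-membered ring. S9 carries two oxygens and is bonded to the methylene carbons C5 and C8. A double bond joins C6 and C7, with a methoxy group on C6 and a propanoyl group on C7. On the right, C8-S9 and C5-S9 break, C8-C6 rises to a double bond, C7-C5 rises to a double bond, and C6-C7 drops to a single bond.

The step drawn here, read from left to right, is a cheletropic loss of sulfur dioxide from a 3-sulfolene to a diene.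

Begin with the height of the climb. The forecaster reasoned that the methoxy and propanoyl groups should stabilise the polarised transition state and the diene. That pair should bring the barrier somewhat below that of the unsubstituted ring. What about the two breaking bonds? The forecaster expected them to stretch unequally. It reasoned, mistakenly, that positive or radical character on a methylene end would be best supported at C8 because the methoxy oxygen on C6 could donate toward it; in fact that oxygen can donate to such character at C5, through the C6-C7 double bond, but not at C8. On that mistaken premise, the forecaster thought the C5 end less able to carry such character beside the acyl-bearing C7, though C5 is probably the better end for positive charge. The forecaster concluded that C8-S9 should be the longer bond and that C5-S9 should be the shorter one. And the look of the transition state? Both bonds should be stretched and still unbroken, and the forecaster judged the transition state central.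

Now open the calculation. Energies are given in electronic energy at B3LYP-D3(BJ)/def2-TZVP//B3LYP-D3(BJ)/def2-SVP in the gas phase, unless something else is named, and a barrier is counted from the reactant at its lowest located minimum. The path has a single stage, and the saddle point on it has a single imaginary frequency of 293i cm-1.

How high is that saddle point? The calculation gives a 27.9 kcal/mol barrier in electronic energy above the reactant at its lowest located minimum at B3LYP-D3(BJ)/def2-TZVP//B3LYP-D3(BJ)/def2-SVP in the gas phase. The blind forecast of 30.0 kcal/mol for the barrier in electronic energy above the reactant at its lowest located minimum at B3LYP-D3(BJ)/def2-TZVP//B3LYP-D3(BJ)/def2-SVP in the gas phase came out 2.1 kcal/mol too high. And how does the step end? It ends with a reaction energy of 15.4 kcal/mol in electronic energy between the separate, relaxed molecules of the two sides at B3LYP-D3(BJ)/def2-TZVP//B3LYP-D3(BJ)/def2-SVP in the gas phase.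

Turn now to the geometry, one bond at a time. For the bond to C8, you find C8-S9 measuring 1.83 Å at the reactant end of the path and C8-S9 measuring 2.10 Å at the transition state. The forecast of 2.55 Å for C8-S9 came out 0.45 Å too long. For the bond to C5, you find C5-S9 measuring 1.83 Å at the reactant end of the path and C5-S9 measuring 2.38 Å at the transition state. The forecast of 2.30 Å for C5-S9 came out 0.08 Å too short, which counts as a hit. Set the two side by side: C5-S9 at the transition state, 2.38 Å, is longer than C8-S9, 2.10 Å. The forecast that C8-S9 would be the longer bond does not hold.

Lengths are one measure, and electrons give you another. By bond order is meant the Wiberg bond order in the IAO basis, by charge the IAO charge, at B3LYP-D3(BJ)/def2-SVP. The optimised structure has a bond order of 0.49 for C8-S9 at the transition state and a bond order of 0.31 for C5-S9. In the carbon frame you read a bond order of 1.22 for C8-C6, a bond order of 1.40 for C7-C5 and a bond order of 1.35 for C6-C7. What does the sulfur atom carry? You read 1.93 e on S9 at the reactant end of the path and 1.54 e on S9 at the transition state. Which motion carries the molecule over the saddle point? C8-S9 makes up 35% of the stretching of the two breaking bonds in the imaginary mode, and C5-S9 makes up 65% of the stretching of the two breaking bonds in the imaginary mode.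

So how far along the path does the saddle point stand? C8-S9 stands at 39% of its change in bond order at the transition state, and C5-S9 stands at 59% of its change in bond order. The two breaking bonds have made 49% of their change in bond order on average. The blind forecast that the transition state would be central holds: this is a central transition state. This step's barrier is better taken from ωB97M-V/def2-TZVP, which on the same geometries gives 35.6 kcal/mol.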